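Which bonds change in the step `C[C:4]1(C)[CH:5]=[CH:3][CH:9]=[C:8](c2ncco2)[S:6]1>>C[C:4](C)=[CH:5]/[CH:3]=[CH:9]\[C:8](c1ncco1)=[S:6]`, and what does each side of it consist of?

Nothing has to be made between atoms that are unbonded in the reactant, and S6-C4 is the one bond that has to be broken. The two sides are isomers, with the same atoms on each.

The step drawn here, read from left to right, is a six-electron ring opening of a 2H-thiopyran, in which the bond from sulfur to the saturated ring carbon breaks, to an open-chain thiocarbonyl compound with a cis middle double bond.

On the left stands a six-membered ring of one sulfur and five carbons, with two carbon-carbon double bonds inside it. On the right stands an open chain with a thiocarbonyl group at one end and a carbon-carbon double bond at the other, with a second carbon-carbon double bond in the middle of the chain. Three bonds are double on the right and single on the left. S6-C8 rises to a double bond, which gives the thiocarbonyl group. C4-C5 rises to a double bond at the far end of the chain. C3-C9 rises to a double bond in the middle. Two bonds are double on the left and single on the right: C5-C3 drops to a single bond, and C9-C8 drops to a single bond. At the reacting atoms, C4 carries two methyl groups. C8 carries an oxazole ring, attached through the ring carbon that lies between its nitrogen and its oxygen. C5, C3 and C9 each carry one hydrogen.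

The two reaction energies told here are taken between the reactant and the product, each at its lowest located minimum, as the product side's energy less the reactant side's; the level is B3LYP-D3(BJ)/def2-SVP in the gas phase, for geometries and harmonic frequencies too; the class is one in which one molecule becomes another. This step's reaction energy is 12.4 kcal/mol in electronic energy and 11.7 kcal/mol with zero-point energy: a correction of -0.7 kcal/mol. The correction is a change in zero-point energy, the energy that every vibration keeps even at absolute zero: as many molecules leave as entered, and what changes is how stiff the vibrations are. Taking every class together, over 14,077 computed steps in which one molecule becomes another, none larger than 26 non-hydrogen atoms, the median of the corrections is 0.0 kcal/mol and four in five fall between -0.9 kcal/mol and +1.8 kcal/mol; a step of an unknown class can go by its electronic reaction energy alone, give or take 1.8 kcal/mol. The 290 steps counted for this class have their median correction at -1.0 kcal/mol, and four in five of the corrections lie between -1.2 kcal/mol and -0.8 kcal/mol; this step's own correction lies over that range. The class's rule gives a further step's reaction energy with zero-point energy as its electronic reaction energy less 1.0 kcal/mol, give or take 0.2 kcal/mol, that range's farthest reach from its median; the margins told here describe the correction's spread, not the reaction energy's accuracy. Worked on this step, the rule by the count of molecules keeps 12.4 kcal/mol; computed: 11.7 kcal/mol; 0.7 kcal/mol apart, inside the count's margin of 1.8 kcal/mol. The class's rule on this step: 12.4 kcal/mol less 1.0 kcal/mol gives 11.4 kcal/mol, 0.3 kcal/mol from the computed 11.7 kcal/mol, outside the class's margin of 0.2 kcal/mol; the nearer estimate is the class's. On the same geometries the more reliable ωB97M-V/def2-TZVP gives this step an electronic reaction energy of +19.8 kcal/mol.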